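Put this step on the board and read it with me: `CCC/[C:8](=[N:7]\CC)[N:6](C)[C:9](C)=O>>CCC/[C:8]([N:7](CC)[C:9](C)=O)=[N:6]\C`.

The forecaster's first thought was that the lone pair of N7 would add to the carbonyl carbon C9 while N6 would be expelled. What can you read off the drawing yourself? On the left, C9 is the carbon of an acetyl group bonded to N6, and N6 also carries a methyl group. N7 carries an ethyl group and is double-bonded to C8, which bears the propyl chain. On the right, the acetyl group sits on N7. The bond C9-N7 forms and the bond C9-N6 breaks. N6-C8 rises to a double bond and C8-N7 drops to a single bond. As drawn, from left to right, this step is a 1,3-shift of an acyl group between the two nitrogens of an amidine.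

Now follow the forecaster toward a transition state. It reasoned that C9, N6, C8 and N7 would have to come together in a tight cycle. The forecaster expected that cycle to cost energy, and it expected a further cost from twisting the amidine. It also assumed that the link between N6 and the carbonyl group would be partly sacrificed. What would pay for all this? The forecaster argued that the lone pair on N7 should be a good nucleophile, and that N6 should be a fair leaving group once the double bond shifted onto it. How high, then? The forecaster expected the barrier to lie between those of an ordinary addition to a carbonyl group and a typical sigmatropic rearrangement of a carbon framework.

And the shape? The forecaster reasoned that the two nitrogens would differ only by an ethyl and a methyl substituent, so that reactant and product should be close in energy. It concluded that the transition state should be close to symmetric. The forecaster pictured C9 close to tetrahedral. It expected C9-N6 and C9-N7 to stretch to almost equal lengths, with C9-N7 marginally the longer. The forecaster concluded that the saddle point should sit central between the two ends.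

Now to the calculation. The saddle point it locates has a single imaginary frequency of 254i cm-1. Start with the bond that goes. The optimised reactant has C9-N6 at 1.40 Å at the reactant end of the path, and the saddle point has C9-N6 at 1.67 Å at the transition state. The forecast of 1.90 Å for C9-N6 is 0.23 Å longer than the calculated value.

Now the bond that comes in. At the saddle point you find C9-N7 at 1.75 Å. The forecast of 1.95 Å for C9-N7 is 0.20 Å longer than the calculated value. Next comes C9-N7 at 1.40 Å at the product end of the path. What does the motion along the imaginary mode carry? Of the stretching of the two forming and breaking bonds in the imaginary mode, C9-N7 makes up 64%.

How high does the path climb? What follows is free energy (harmonic, 1 M) at ωB97M-V/def2-TZVP on geometries from B3LYP-D3(BJ)/def2-SVP in the gas phase wherever nothing else is named, with each barrier counted from the minimum at the reactant end of the path. Compare the levels of theory for yourself: on the geometries optimised at B3LYP-D3(BJ)/def2-SVP, the saddle point's and those of the minima on both sides, the barrier in free energy (harmonic, 1 M) above the minimum at the reactant end of the path in the gas phase comes to 28.1 kcal/mol at B3LYP-D3(BJ)/def2-SVP, 26.1 kcal/mol at PBE0-D3(BJ)/def2-SVP, 27.8 kcal/mol at ωB97X-D/6-311+G(d,p), 27.5 kcal/mol at ωB97X-D/def2-SVP and 28.9 kcal/mol at ωB97M-V/def2-TZVP. The blind forecast of 30.0 kcal/mol for the barrier in free energy (harmonic, 1 M) above the minimum at the reactant end of the path at ωB97M-V/def2-TZVP//B3LYP-D3(BJ)/def2-SVP in the gas phase lies 1.1 kcal/mol over the calculated value and counts as a hit.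

And the two ends of the path? The calculation gives a reaction energy in free energy (harmonic, 1 M) between the minima at the two ends of the path at ωB97M-V/def2-TZVP//B3LYP-D3(BJ)/def2-SVP in the gas phase that comes to 1.0 kcal/mol.

What happens when a continuum surrounds the molecule? Going from the gas phase to the SMD (solvation model based on density) continuum model of acetonitrile at B3LYP-D3(BJ)/def2-SVP, in electronic energy, lowers the barrier, counted from the reactant at its lowest located minimum, by 3.1 kcal/mol. For the other medium, going from the gas phase to the SMD (solvation model based on density) continuum model of toluene at B3LYP-D3(BJ)/def2-SVP, in electronic energy, lowers the barrier, counted from the reactant at its lowest located minimum, by 1.6 kcal/mol.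

How far have the bonds come at the saddle point? The bond orders are of Wiberg's kind, in the IAO basis and the charges are IAO charges, at B3LYP-D3(BJ)/def2-SVP. There you read a C9-N7 bond order of 0.55 at the transition state and a C9-N6 bond order of 0.64. Within the amidine unit stand an N6-C8 bond order of 1.40 and a C8-N7 bond order of 1.43.

What of the charges on the two nitrogens? On one side you have a charge of -0.32 e on N7 at the reactant end of the path, set beside a charge of -0.26 e on N7 at the transition state. On the other you have a charge of -0.18 e on N6 at the reactant end of the path, set beside a charge of -0.22 e on N6 at the transition state.

Now the progress of the two bonds. C9-N7 has made 49% of its change in bond order, and C9-N6 has made 43% of its change in bond order. The two forming and breaking bonds have made 46% of their change in bond order on average, with a synchronicity of 0.94 at the transition state. The blind forecast that the transition state would be central holds: the saddle point is central.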